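Start with what the drawing gives you: `C=N/[C:7](O)=[CH:1]\[C:9](=[O:4])[NH2:8]>>C=N[C:7](O)([CH:1]=[C:9]=[O:4])[NH2:8]`. A class means here the same pattern of bonds that form, break or change their order, between the same elements; its members are steps of two public data sets, computed anew.

What sits on the reacting atoms of the reactant, `C=N/[C:7](O)=[CH:1]\[C:9]([NH2:8])=[O:4]`? C7 is one carbon of a carbon-carbon double bond, and it carries a hydroxyl group and an imine nitrogen that ends in a methylene group. The other carbon of that double bond is C1, which bears one hydrogen and is joined to C9. And C9? It is the carbonyl carbon of a primary amide, doubly bonded to O4 and singly bonded to N8, the nitrogen of an amino group with its two hydrogens. You are looking at a chain of three carbons, C7, C1 and C9, with the hydroxyl group and the imine nitrogen on one end carbon and the amide on the other.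

Which bonds change? C9-N8 breaks and C7-N8 forms, so the amino nitrogen passes from one end of the chain to the other. C7-C1 drops to a single bond, and C9-C1 rises to a double bond. The hydroxyl group, the imine nitrogen and its methylene end take part in no bond change, and no hydrogen changes its place.

And at the saddle point? Four of the five labelled atoms form a ring there, and outside it lies C9-O4, a bond that is drawn double on both sides and changes only in its computed order.

What is new in the product, `C=N[C:7]([NH2:8])(O)[CH:1]=[C:9]=[O:4]`? It holds a ketene unit, with C1 doubly bonded to C9 and C9 doubly bonded to O4, and C7 now bears four single bonds: to the hydroxyl oxygen, the imine nitrogen, N8 and C1.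

Counted from the minimum at the reactant end of the path: electronic energies, gas phase, geometries from B3LYP-D3(BJ)/def2-SVP throughout.

Between B3LYP/def2-SVP and B3LYP-D3(BJ)/def2-SVP this step's barrier moves by -0.3 kcal/mol: from 54.4 kcal/mol to 54.1 kcal/mol.

Among the 181 steps of its class computed alike the median move is -0.4 kcal/mol; between -1.1 kcal/mol and +0.1 kcal/mol lie eight of ten: this step lies inside that span.

Between B3LYP/def2-SVP and B3LYP-D3(BJ)/def2-SVP the class's median move is small, -0.4 kcal/mol: on a next step of this class computed alike it is the allowance that counts: 0.7 kcal/mol around the barrier at B3LYP/def2-SVP with the median added, as in eight of ten or more of these steps.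

For this step too the sum came within the allowance: 54.0 kcal/mol, 0.1 kcal/mol from its barrier at B3LYP-D3(BJ)/def2-SVP; without the median added the miss is 0.3 kcal/mol; this step is itself among the 181 steps counted.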